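`COC(=O)[C:1](C(C)=O)=[N+:2]=[N-:8].CCOC[C:5]#[CH:3]`

Five atoms make up the ring in which the bonds change: C1, N2, N8, C5 and C3. The step as drawn is `COC(=O)[C:1](C(C)=O)=[N+:2]=[N-:8].CCOC[C:5]#[CH:3]>>CCOC[C:5]1=[CH:3][C@@:1](C(C)=O)(C(=O)OC)[N:2]=[N:8]1`. As drawn, from left to right, this step is a 1,3-dipolar cycloaddition of a diazo compound to an alkyne.

On the left, C1 is the diazo carbon of `COC(=O)[C:1](=[N+:2]=[N-:8])C(C)=O`: it carries an acetyl group and a methyl ester group, and it is double-bonded to N2, with N8 at the end of the chain. In `[CH:3]#[C:5]COCC` a triple bond joins C3, the end carbon with its hydrogen, to C5, which carries the ethoxymethyl group. Two bonds form, C1-C3 and N8-C5. C1-N2 drops to a single bond, and C3-C5 is drawn triple on the left and double on the right. That gives `CCOC[C:5]1=[CH:3][C@@:1](C(C)=O)(C(=O)OC)[N:2]=[N:8]1`, a five-membered ring that runs C1, N2, N8, C5, C3 and back to C1. C1 ends with four different neighbours: the acetyl group, the ester group, N2 and C3. C3 keeps its hydrogen and C5 keeps its side chain, and N8 is the nitrogen that lands on C5, the carbon with that chain.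

The open matter is how the path runs between these two drawings. For the energies from here on, unless the sentence names something else, read every energy as electronic energy at B3LYP-D3(BJ)/def2-SVP in the gas phase and every barrier as measured from the complex of the two partners. For the bonds, charges are IAO charges and bond orders are Wiberg bond orders in the IAO basis. Along the path the bonds change in one stage.

Where does the transition state lie? The transition state lies at 36% of the stretch of the path in which the bonds change. How far have the two forming bonds come at that spot, counted by bond order? The two forming bonds have made 31% of their change in bond order at the transition state, on average: by that measure (under 40% early, over 60% late) it is early; where it lies on the way, in per cent of the stretch, is another measure. Look at the pairs C1 with C3 and N8 with C5, where the point at 36% of the stretch of the path in which the bonds change has an electronic energy at B3LYP-D3(BJ)/def2-SVP in the gas phase of 25.6 kcal/mol above the complex of the two partners, with 2.19 Å for C1-C3 (bond order 0.32), 2.16 Å for N8-C5 (0.33).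

How high is that barrier? The calculation gives a barrier that comes to 25.6 kcal/mol above the complex of the two partners, in electronic energy at B3LYP-D3(BJ)/def2-SVP in the gas phase. Beside it stands a barrier that comes to 27.7 kcal/mol above the complex of the two partners, in electronic energy at ωB97M-V/def2-TZVP//B3LYP-D3(BJ)/def2-SVP in the gas phase.

What do C1-C3 and N8-C5 look like on the other side of the barrier? The point at 98% of the stretch of the path in which the bonds change has an electronic energy at B3LYP-D3(BJ)/def2-SVP in the gas phase of 17.2 kcal/mol below the complex of the two partners, with 1.54 Å for C1-C3 (bond order 0.96), 1.48 Å for N8-C5 (1.03). From the point at 98% of that stretch the energy has 13.8 kcal/mol yet to fall to the minimum at the product end of the path. The step comes with a reaction energy of -31.0 kcal/mol between the minima at the two ends of the path, in electronic energy at B3LYP-D3(BJ)/def2-SVP in the gas phase.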